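`C[CH:7]=[N+:5]=[N-:6].CC[C:3]#[C:8]C(=O)OC`

Five atoms make up the ring in which the bonds change: C7, N5 and N6 of the diazo compound `C[CH:7]=[N+:5]=[N-:6]`, and C3 and C8 of the alkyne `CC[C:3]#[C:8]C(=O)OC`. C7 carries a methyl group and a hydrogen, and the middle nitrogen N5 links it to the terminal nitrogen N6. In the drawing N5 bears a positive formal charge and N6 a negative one. The two carbons of the alkyne carry different groups: C3 has an ethyl group, C8 a methyl ester group, and a triple bond joins them.

As drawn, from left to right, this step is a 1,3-dipolar cycloaddition of a diazo compound to an alkyne.

Which atoms meet? The product `CC[C:3]1=[C:8](C(=O)OC)[C@@H:7](C)[N:5]=[N:6]1` answers that from its drawing. C7 is bonded to C8 and N6 to C3, so two new bonds form, C7-C8 and N6-C3. Walking round the ring, one passes C3, C8, C7, N5 and N6, and arrives back at C3. C7-N5 drops to a single bond, and C8-C3, a triple bond in the alkyne, stands as a double bond in the ring. C7 keeps its methyl group and its hydrogen, C3 its ethyl group, C8 its ester group, and no atom of the ring bears a formal charge any more.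

How many stages does the path from the reactant end to the product end have? The path has a single stage.

Following that path takes two conventions. Charges are IAO charges and bond orders are Wiberg bond orders in the IAO basis. What follows is electronic energy at B3LYP-D3(BJ)/def2-SVP in the gas phase wherever nothing else is named, with each barrier counted from the complex of the two partners.

The two gaps to watch are the one between C7 and C8 and the one between N6 and C3. Where do these atoms stand on the climb? At 25% of the stretch of the path in which the bonds change the electronic energy at B3LYP-D3(BJ)/def2-SVP in the gas phase is 12.6 kcal/mol above the complex of the two partners, with C7-C8 at 2.37 Å (bond order 0.18), N6-C3 at 2.48 Å (0.15).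

Where is the summit of the climb, and how high is it? The transition state lies at 32% of the stretch of the path in which the bonds change. Judged by how far the bond changes have come, the transition state is early. The climb to this saddle point comes out as a 13.1 kcal/mol barrier in electronic energy above the complex of the two partners at B3LYP-D3(BJ)/def2-SVP in the gas phase, and beside it stands a 14.1 kcal/mol barrier in electronic energy above the complex of the two partners at ωB97M-V/def2-TZVP//B3LYP-D3(BJ)/def2-SVP in the gas phase.

Now the same two gaps again, this time on the descent. What do the ring atoms look like once the saddle point lies behind them? At 51% of the stretch of the path in which the bonds change the electronic energy at B3LYP-D3(BJ)/def2-SVP in the gas phase is 6.5 kcal/mol above the complex of the two partners, with C7-C8 at 1.99 Å (bond order 0.59), N6-C3 at 2.19 Å (0.46). At 51% of that stretch the path is not yet at its end: the energy there lies 60.9 kcal/mol above the minimum at the product end of the path. The step as a whole has a -54.4 kcal/mol reaction energy in electronic energy between the minima at the two ends of the path at B3LYP-D3(BJ)/def2-SVP in the gas phase.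

Do the two new bonds change together or one after the other? C7-C8 reaches half of its change at 46% of the stretch of the path in which the bonds change, and N6-C3 reaches half of its change at 58% of that stretch.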